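Start with the groups at the reacting atoms, in the reaction as you see it drawn: `[O:8]=[CH2:9].N[NH:4][CH2:5][CH3:1]>>[OH:8][CH2:9][CH3:1].N[N:4]=[CH2:5]`. A class here gathers steps in which the same bonds change; in this step a carbon-carbon bond forms, a hydrogen-oxygen bond forms, a carbon-carbon bond breaks, a hydrogen-nitrogen bond breaks, a carbon-nitrogen single bond becomes a double bond and a carbon-oxygen double bond becomes a single bond; its fellow members are steps that start from two molecules, from a public data set, recomputed here. For the class it counts which bonds change and which of them share an atom, nothing else in the molecules; no member has more than 10 non-hydrogen atoms. What do you have on the left? One molecule is formaldehyde, with O8 doubly bonded to C9 and two hydrogens on C9. The other is ethylhydrazine, where the methylene carbon C5 stands between the methyl carbon C1 and N4. And what does N4 carry? It has an amino group and one hydrogen, H4. Which bonds change? Two bonds form: C9-C1 forms, and O8-H4 forms. Two bonds break: C1-C5 breaks, and H4-N4 breaks. The remaining two change their order: C5-N4 rises to a double bond, and C9-O8 drops to a single bond. At the saddle point, the reacting atoms form a ring of six atoms. What is new on the right? You now have ethanol, in which O8 bears the former H4 as a hydroxyl group and C9 bears the methyl carbon C1. Beside it stands a hydrazone, whose methylene end C5 is doubly bonded to N4. On geometries from B3LYP-D3(BJ)/def2-SVP throughout: electronic energies in the gas phase, with barriers from the separated molecules. At M06-2X/def2-TZVP this step's barrier is 64.4 kcal/mol, at ωB97M-V/def2-TZVP 65.7 kcal/mol: a move by +1.3 kcal/mol. The class's own record, 98 steps computed alike: a median move of +1.6 kcal/mol, eight of ten from +0.6 kcal/mol to +2.7 kcal/mol: this step lies inside that span. The barrier at ωB97M-V/def2-TZVP of a next step computed alike is estimated by its barrier at M06-2X/def2-TZVP with the class's median added, give or take 1.1 kcal/mol: it held in eight of ten or more of these steps. If nothing is added, this step's barrier at M06-2X/def2-TZVP is 1.3 kcal/mol off the one at ωB97M-V/def2-TZVP; adding the median gives 66.0 kcal/mol and leaves 0.3 kcal/mol: within the allowance. This step belongs to the 98 steps counted.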